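Look first at what sits where in `O[C@@H:9]1[CH:8]=[CH:2][CH2:1][CH2:4][CH2:5]1`. You have a six-membered ring of carbon atoms with one double bond, drawn between C8 and C2. C9 carries the hydroxyl group and is joined to C8 on one side and to C5 on the other. C1 is a methylene group next to C2, and C4 and C5 are the two methylene groups that close the ring opposite the double bond.

What has to happen to reach `[CH2:4]=[CH2:5]` and `[CH2:1]=[CH:2]/[CH:8]=[CH:9]/O`? C9-C5 breaks and C4-C1 breaks, two bonds in all. C5-C4 rises to a double bond and leaves as the small fragment. In the four-carbon piece C9-C8 rises to a double bond, C1-C2 rises to a double bond, and C2-C8 drops to a single bond. The hydroxyl group stays on C9, now at the end of a diene. At the transition state the reacting atoms form a ring of six atoms.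

What would you say with only the drawings in hand? The forecaster reasoned that both breaking bonds are allylic to the ring double bond, so that the electrons could move round a closed loop with no intermediate needed. It therefore expected a single transition state and a path in one stage. The forecaster argued that an oxygen lone pair on the hydroxyl group could support C9 as its bond loosens, while C4-C1 would have no such help. C9-C5 was thus expected to change before C4-C1. The forecaster thought that this same help should take something off the cost, but that the price would stay high because two single bonds are given up for two pi bonds and conjugation. Since the step should run uphill, the forecaster expected a late transition state.

Now walk along the path with me. Two conventions come before any number: energies are given in electronic energy at B3LYP-D3(BJ)/def2-SVP in the gas phase, unless something else is named, and a barrier is counted from the minimum at the reactant end of the path, and by bond order is meant the Wiberg bond order in the IAO basis.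

Keep your eye on the two ring bonds that flank the departing methylene pair. In the calculation, at 25% of the stretch of the path in which the bonds change the electronic energy at B3LYP-D3(BJ)/def2-SVP in the gas phase is 41.8 kcal/mol above the minimum at the reactant end of the path, with C9-C5 at 1.99 Å (bond order 0.74), C4-C1 at 1.86 Å (0.84).

How high is the top? The path's summit stands as a 59.4 kcal/mol barrier in electronic energy above the minimum at the reactant end of the path at B3LYP-D3(BJ)/def2-SVP in the gas phase, and beside it the same geometries give a 66.9 kcal/mol barrier in electronic energy above the minimum at the reactant end of the path at ωB97M-V/def2-TZVP//B3LYP-D3(BJ)/def2-SVP in the gas phase. On the height, the blind forecast of 62.0 kcal/mol for the barrier in electronic energy above the minimum at the reactant end of the path at B3LYP-D3(BJ)/def2-SVP in the gas phase came out 2.6 kcal/mol too high.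

Where on the path is that summit? The transition state lies at 54% of the stretch of the path in which the bonds change. The blind forecast that the transition state would be late holds: judged by how far the bond changes have come, the transition state is late.

Beyond the top, look again at the same two distances, which now separate two fragments. The computed path shows that at 74% of the stretch of the path in which the bonds change the electronic energy at B3LYP-D3(BJ)/def2-SVP in the gas phase is 54.6 kcal/mol above the minimum at the reactant end of the path, with C9-C5 at 2.49 Å (bond order 0.12), C4-C1 at 2.44 Å (0.15).

Is there a second event hidden somewhere on the way? Regarding the profile as a whole, the blind forecast that the path would run in one stage holds: the path has a single stage.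

And which of the two bonds goes first? C9-C5 reaches half of its change at 43% of the stretch of the path in which the bonds change, and C4-C1 reaches half of its change at 47% of that stretch. As to the sequence, the blind forecast that C9-C5 would change before C4-C1 along the path stays open: the calculation does not settle it.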